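`FC(F)(F)[C:7](=[O:3])[O:8][CH2:5][CH2:4]C(F)(F)F`

Which bonds have to be made and broken among H4, O3, C4, C5, C7 and O8 in this reaction: `FC(F)(F)[C:7](=[O:3])[O:8][CH2:5][CH2:4]C(F)(F)F>>FC(F)(F)[C:7]([OH:3])=[O:8].FC(F)(F)[CH:4]=[CH2:5]`?

The step drawn here, read from left to right, is an ester pyrolysis (syn elimination of an acid from a carboxylic or carbonic ester).

What stands at these atoms in the starting molecule? The reactant `[O:3]=[C:7]([O:8][CH2:5][CH2:4]C(F)(F)F)C(F)(F)F` is an ester of trifluoroacetic acid. C7 is its carbonyl carbon: it bears a trifluoromethyl group, a double bond to O3 and a single bond to O8. O8 links C7 to C5, a methylene carbon. C5 is joined to C4, another methylene carbon, which bears H4, a second hydrogen and a second trifluoromethyl group.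

Which bonds change? H4-O3 forms. H4-C4 breaks, and C5-O8 breaks. C5-O8 is the link between the two halves of the ester, and its loss leaves two separate molecules. Three other bonds keep their atoms and change their order as drawn: C4-C5 rises to a double bond, O8-C7 rises to a double bond, and C7-O3 drops to a single bond.

How are the reacting atoms connected at the saddle point? There, H4, O3, C7, O8, C5 and C4 form a ring of six atoms.

What is new on the product side? The first product, `[O:8]=[C:7]([OH:3])C(F)(F)F`, is trifluoroacetic acid: O3 now bears the former H4, and O8 is now the carbonyl oxygen on C7. The second, `[CH2:5]=[CH:4]C(F)(F)F`, is an alkene with a new double bond between its two carbons: C4 now bears one hydrogen and the trifluoromethyl group, and C5 bears two hydrogens.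

Counted from the reactant at its lowest located minimum; in this class one molecule passes through the saddle point; all at B3LYP-D3(BJ)/def2-SVP in the gas phase, the geometries and harmonic frequencies too. The energy that vibrations keep at absolute zero, the zero-point energy, differs between starting point and saddle point: that difference is added. This reaction's barrier: 47.0 kcal/mol in electronic energy, 42.2 kcal/mol with zero-point energy; the correction is -4.8 kcal/mol. In the 208 reactions counted for this class the median correction is -4.7 kcal/mol, four in five from -5.1 kcal/mol to -4.2 kcal/mol. What to try on a further reaction of the class: take off 4.7 kcal/mol, allow a margin of 0.5 kcal/mol; at least four cases in five stayed inside that. Here: 47.0 kcal/mol less 4.7 kcal/mol leaves 42.3 kcal/mol, against 42.2 kcal/mol computed: 0.1 kcal/mol apart, inside the margin.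

How often such an estimate holds was counted on some computed cases of the class; for further cases it may hold less often.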